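Before any number, what do the drawings themselves say? In `Fc1ccc([N:4]=[N+:5]=[N-:2])cc1.C[C:7]#[CH:1]>>C[c:7]1[n:4](-c2ccc(F)cc2)[n:5][n:2][cH:1]1` the aryl ring sits on N4, the methyl group on C7 and a hydrogen on C1. Two bonds form in the drawn change, N4-C7 and N2-C1. The azide `[N-]=[N+]=Nc1ccc(F)cc1` stays the same in both reactions. The second reaction swaps only the alkyne, now `[CH:1]#[C:7]CO`, and gives `OC[c:7]1[cH:1][n:2][n:5][n:4]1-c1ccc(F)cc1`. The varied group therefore stands directly on C7, an atom that takes on a new bond, and in the hydroxymethyl member an oxygen sits on the carbon attached to C7.

What should such a swap do? The forecaster expected the two groups to be close in size at C7. It reasoned that the difference would be electronic and would act through induction. The forecaster argued that the oxygen would draw electron density from the alkyne and lower its empty orbital a little. That should help an azide that was expected to react mainly by donating from its filled orbital into that empty orbital. The methyl group was thought to push the opposite way. The forecaster also pictured a small contact from the hydroxyl hydrogen back to the azide nitrogens. Both effects should be small, and the forecaster expected the hydroxymethyl member to have the lower barrier by a slim margin.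

Unless something else is named, an energy here is an electronic energy at ωB97M-V/def2-TZVP on geometries from B3LYP-D3(BJ)/def2-SVP in the gas phase and a barrier is counted from the separated molecules. On the direction of the change, the blind forecast that the hydroxymethyl member would have the lower barrier holds: the barrier in electronic energy above the separated molecules at ωB97M-V/def2-TZVP//B3LYP-D3(BJ)/def2-SVP in the gas phase for the hydroxymethyl member, 17.7 kcal/mol, is lower than that for the methyl member, 20.3 kcal/mol. How large is the gap? The barrier in electronic energy above the separated molecules at ωB97M-V/def2-TZVP//B3LYP-D3(BJ)/def2-SVP in the gas phase of the hydroxymethyl member lies 2.6 kcal/mol below that of the methyl member. The blind forecast of 1.5 kcal/mol for the gap by which the hydroxymethyl member would lie below the other, both barriers taken in electronic energy above the separated molecules at ωB97M-V/def2-TZVP//B3LYP-D3(BJ)/def2-SVP in the gas phase, came out 1.1 kcal/mol too small, which counts as a hit.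

A gap alone leaves open what differs at the transition state, and that has to be examined next. Bond orders are Wiberg bond orders in the IAO basis and charges are IAO charges, at B3LYP-D3(BJ)/def2-SVP. Start at the atom that carries the varied group: the charge on C7 at the transition state of the methyl member, 0.02 e, is more positive than that at the transition state of the hydroxymethyl member, -0.03 e. And how far have N4-C7 and N2-C1 come, and what do the other reacting atoms carry? The two members are about the same in the mean share of their change in bond order that the two forming bonds have made, the charge on N4, the charge on N2, the charge on C1 and the synchronicity, all at the transition state. Where on the path does the saddle point stand? The transition state is early in both members.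

Where does the step end? The reaction energy in electronic energy between the separate, relaxed molecules of the two sides at ωB97M-V/def2-TZVP//B3LYP-D3(BJ)/def2-SVP in the gas phase for the methyl member, -70.7 kcal/mol, is higher than that for the hydroxymethyl member, -73.9 kcal/mol.

One last question is how far the two barriers hang on the level of theory. The barrier in electronic energy above the separated molecules at B3LYP-D3(BJ)/def2-SVP in the gas phase for the methyl member, 14.3 kcal/mol, is higher than that for the hydroxymethyl member, 10.1 kcal/mol.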